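How high is the barrier for this hydride transfer? We start at the board with the drawing. `C[C@@H]1CN(C)[C@@H](C)c2cc([CH:6]=[O:3])[nH]c21.[RuH2:4]<-1<-2(<-[P](C)(CC[NH:5]2CC[P]1(C)C)C)<-[C-]#[O+]>>C[C@@H]1CN(C)[C@@H](C)c2cc([CH2:6][O-:3])[nH]c21.[RuH+:4]<-1<-2(<-[C-]#[O+])<-[NH:5](CC[P]2(C)C)CC[P]1(C)C`

The step is the shift of a hydride from a pincer complex of ruthenium to a carbonyl group, as far as the ion pair. Our first partner is a pyrrole fused to a six-membered ring, and that ring holds a nitrogen with a methyl group and carries methyl groups on two of its carbons. The pyrrole bears a formyl group, C6 bonded to O3, on the carbon beside its nitrogen. Energies and structures were computed with the neural network potential OrbMol v2. Now we read the metal partner. At the start Ru4 bears carbon monoxide and an amine pincer with two dimethylphosphino arms. Ru4 also holds H4 and another hydride, and N5 holds H5. As the drawing has it, C6-H4 forms while Ru4-H4 breaks. In the end form O3 carries the negative charge and ruthenium the positive one.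

Some things stay open on the board. Do the partners meet before H4 moves? Does H4 part from Ru4 entirely at the finish? Where does H5 end up, and what becomes of the ions?

We take the points in order. At the start the two molecules lie together as a single complex. No bond lengths are given for the start and the end, as too few were checked. Now we go to the top and take the moving hydrogen first. C6-H4 measures 1.60 Å at the top, and at the top Ru4-H4 comes to 1.75 Å. Then we look at the carbonyl and the metal-nitrogen contact. O3-C6 stands at 1.26 Å at the top, and Ru4-N5 stands at 2.18 Å at the top. Next comes H5. O3···H5 is 1.78 Å at the top, and at the top N5-H5 stands at 1.03 Å. The angles complete our sketch. At the top the angle Ru4-H4-C6 comes to 146°, and at the top the angle N5-H5-O3 comes to 158°. At the finish we return to our open questions. It is not drawn, but at the end H4 is still held by Ru4 as well. At the end H5 is still on N5 and holds O3, and the two ions lie together as a pair.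

Now we turn to the energies. OrbMol v2 aims to copy ωB97M-V/def2-TZVPD; a small network taught at that level on similar steps corrected its electronic energies. Zero-point energy is missing from the electronic energies, and a hydrogen moves in this step. Counting starts at the starting form, with gas-phase electronic energy. We write down a 5.9 kcal/mol barrier for the climb from start to top. The start is one located arrangement of the partners, in one conformer, which need not be the lowest. The step ends 2.4 kcal/mol above its start. This is a single step of the cycle, from a complex treated as already formed.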